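The bonds to be made in `C/[N+:6]([O-:7])=[CH:5]/c1cccc(Cl)c1.CC[C:9]#[CH:2]>>CC[C:9]1=[CH:2][C@@H:5](c2cccc(Cl)c2)[N:6](C)[O:7]1` are C5-C2 and O7-C9. The drawn structures show no bond cut outright. C5-N6 drops to a single bond. C2-C9 is a triple bond on the left and a double bond on the right, within a ring of five atoms that holds C5, N6, O7, C9 and C2. C9 carries the ethyl group, C5 the chlorinated benzene ring and N6 the methyl group. Formal charges stand on N6 and O7 on the left and on no atom on the right.

As drawn, from left to right, this step is a 1,3-dipolar cycloaddition of a nitrone to an alkyne.

The saddle point and the minima on both sides were optimised at B3LYP-D3(BJ)/def2-SVP. At that saddle point the reacting atoms form a ring of five atoms. Every other level discussed here is a single point on those geometries. How high is the barrier at the geometry's own level? What does each further level give for the same structures, and how far does each barrier lie from the first? This case concerns one saddle point and a handful of levels, and the discussion stays within them.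

The setting, unless another is named: electronic energy, B3LYP-D3(BJ)/def2-SVP, the gas phase, with a barrier measured from the separated molecules. For the saddle point itself, the calculation finds a barrier that comes to 10.9 kcal/mol above the separated molecules, in electronic energy at B3LYP-D3(BJ)/def2-SVP in the gas phase. The first single point keeps the method and exchanges the basis set, and it yields a barrier that comes to 10.0 kcal/mol above the separated molecules, in electronic energy at B3LYP-D3(BJ)/6-31G(d)//B3LYP-D3(BJ)/def2-SVP in the gas phase. The next single point shares its basis set with the one before and gives a barrier that comes to 17.9 kcal/mol above the separated molecules, in electronic energy at B3LYP/6-31G(d)//B3LYP-D3(BJ)/def2-SVP in the gas phase. A return to the method of the geometry's own level under a new basis set brings a barrier that comes to 15.6 kcal/mol above the separated molecules, in electronic energy at B3LYP-D3(BJ)/def2-TZVP//B3LYP-D3(BJ)/def2-SVP in the gas phase. The last single point keeps that basis set, takes another method and yields a barrier that comes to 17.7 kcal/mol above the separated molecules, in electronic energy at ωB97X-D/def2-TZVP//B3LYP-D3(BJ)/def2-SVP in the gas phase.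

Now the reaction energies, taken through the levels in the same order. The starting point is a reaction energy of -45.1 kcal/mol between the separate, relaxed molecules of the two sides, in electronic energy at B3LYP-D3(BJ)/def2-SVP in the gas phase. The first single point yields a reaction energy of -46.9 kcal/mol between the separate, relaxed molecules of the two sides, in electronic energy at B3LYP-D3(BJ)/6-31G(d)//B3LYP-D3(BJ)/def2-SVP in the gas phase. Next stands a reaction energy of -39.9 kcal/mol between the separate, relaxed molecules of the two sides, in electronic energy at B3LYP/6-31G(d)//B3LYP-D3(BJ)/def2-SVP in the gas phase. The new basis set brings a reaction energy of -38.5 kcal/mol between the separate, relaxed molecules of the two sides, in electronic energy at B3LYP-D3(BJ)/def2-TZVP//B3LYP-D3(BJ)/def2-SVP in the gas phase. The last entry is a reaction energy of -45.8 kcal/mol between the separate, relaxed molecules of the two sides, in electronic energy at ωB97X-D/def2-TZVP//B3LYP-D3(BJ)/def2-SVP in the gas phase.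

How far, then, does each barrier lie from that of the geometry's own level? For the exchange of basis set under one method, from B3LYP-D3(BJ)/def2-SVP to B3LYP-D3(BJ)/6-31G(d)//B3LYP-D3(BJ)/def2-SVP the barrier, counted from the separated molecules, moves by 0.9 kcal/mol: the two values count as about the same; both barriers are in electronic energy in the gas phase. The second level on that basis set is the next case: from B3LYP-D3(BJ)/def2-SVP to B3LYP/6-31G(d)//B3LYP-D3(BJ)/def2-SVP the barrier, counted from the separated molecules, rises by 7.0 kcal/mol; both barriers are in electronic energy in the gas phase. With the new basis set under the geometry's own method, from B3LYP-D3(BJ)/def2-SVP to B3LYP-D3(BJ)/def2-TZVP//B3LYP-D3(BJ)/def2-SVP the barrier, counted from the separated molecules, rises by 4.7 kcal/mol; both barriers are in electronic energy in the gas phase. Lastly, for the other method on that basis set, from B3LYP-D3(BJ)/def2-SVP to ωB97X-D/def2-TZVP//B3LYP-D3(BJ)/def2-SVP the barrier, counted from the separated molecules, rises by 6.8 kcal/mol; both barriers are in electronic energy in the gas phase.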